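Student: In `c1nc(/C=C2\SC(=S)N(C2=O)C[C@@]([O-:9])([NH2+:4]CCC)OCC(F)(F)F)sc1-c1ccc(cc1)Br.c1ccc[nH:1][c:10]1=[O:7]>>FC(CO[C@@](CN1C(=O)/C(SC1=S)=C/c1ncc(s1)-c1ccc(cc1)Br)([NH:4]CCC)[OH:9])(F)F.[OH:7][c:10]1cccc[n:1]1`, what is the barrier, and what do the bonds to the two moving protons look like at the transition state?

Tutor: Seeing only these structures, the forecaster reasoned that the pyridone should work as a shuttle with two hands. Before we go on with that thought, let us read the drawing together. The drawing shows a proton relay through 2-pyridone which converts a zwitterionic tetrahedral adduct into the neutral one. In the substrate, N4 bears a positive charge and carries H4, and O9 bears a negative charge. Both are attached to the same carbon. That carbon also carries a trifluoroethoxy group and a methylene group linked to a ring nitrogen. In the pyridone, N1 carries H1, and O7 is double-bonded to C10. Two bonds form, O9-H1 and H4-O7. Two bonds break, N4-H4 and N1-H1. In the products, N4 and O9 bear no charge, O9 carries the former H1, and O7 carries the former H4.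

Now take the forecaster's reasoning on the barrier. The forecaster reasoned that separated charges would be poorly stabilised in the gas phase. The forecaster judged that O9 should be strongly basic even with the trifluoroethoxy group and the methylene group nearby. The forecaster expected neutralising the charges to release a great deal of energy even after paying for the pyridone's change of tautomer. It concluded that the barrier should stay down for that reason. It also argued that the free energy correction should change the value little.

For the breaking bonds, the forecaster pictured strongly uneven motion. It reasoned that O9 should supply the driving force and that H1 should move first. It expected N1-H1 to be clearly stretched at the saddle point. It reasoned that H4 should move behind H1 because O7 should become a good base only once N1 gave up its proton. It expected N4-H4 to be lengthened only modestly and to remain far from transferred.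

With those expectations laid out, we can turn to the calculation. The origin of coordinates and energies is a neural network potential named OrbMol v2. For the numbers from here on, numbers mean gas-phase free energy (1 atm, 298 K, Grimme's treatment of low modes), counted from the reactant-side minimum; in that minimum the molecules form a single complex. The step comes out with a barrier of 1.5 kcal/mol. The blind forecast of 2.5 kcal/mol for the barrier lay 1.0 kcal/mol too high. The start is one located arrangement of the partners, in one conformer, which need not be the lowest.

Now the bonds, one pair at a time. The bond orders are Wiberg values, by GFN2-xTB. Take the two bonds that form. The saddle point shows an O9-H1 separation of 1.13 Å at the transition state and an H4-O7 distance of 1.41 Å in the transition state. Beside these lengths stand a bond order of 0.53 for O9-H1 and a bond order of 0.25 for H4-O7. The product shows an O9-H1 separation of 1.00 Å at the path's end and an H4-O7 distance of 1.00 Å at the end of the path. In the pyridone ring, the saddle point carries a bond order of 1.36 for O7-C10 at the saddle.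

That leaves the two bonds that break, which were the subject of the forecaster's lengths. For the ammonium side, the saddle point carries a bond order of 0.64 for N4-H4. The computation returns N4-H4 measuring 1.05 Å at the path's start and an N4-H4 distance of 1.13 Å in the transition structure. The forecast of 1.10 Å for N4-H4 ended up 0.03 Å too short. For the ring nitrogen, the saddle point carries a bond order of 0.34 for N1-H1. The optimised structures have N1-H1 measuring 1.05 Å at the reactant end of the path and an N1-H1 distance of 1.37 Å in the transition structure. The forecast of 1.25 Å for N1-H1 ended up 0.12 Å too short. The potential stands in for ωB97M-V/def2-TZVPD. The energy of the saddle point was lowered by three tenths of a kcal/mol, a correction fitted to DFT on like steps.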